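`C=C/[CH:5]=[N+:6](\C)[CH2-:4].COC[C:3]#[CH:2]>>C=C[C@H:5]1[N:6](C)[CH2:4][CH:2]=[C:3]1COC`

`C=C/[CH:5]=[N+:6](\C)[CH2-:4].CC[C:3]#[CH:2]>>C=C[C@@H:5]1[N:6](C)[CH2:4][CH:2]=[C:3]1CC`

The two reactions shown share their class: either one, taken from left to right as drawn, is a 1,3-dipolar cycloaddition of an azomethine ylide to an alkyne.

Both the methoxymethyl member and the ethyl member start from one azomethine ylide: a vinyl group on C5, a double bond C5-N6, a methyl group and a formal positive charge on N6, and a methylene end at C4 with a formal negative charge. The other left-hand partner in each member is a terminal alkyne, with a triple bond C3-C2, a hydrogen on C2 and one group on C3. The right-hand side of each member is one neutral molecule with a ring of five atoms: C5, N6, C4, C2 and C3. The new bonds, the same in both members, are C5-C3 and C4-C2. No pair of atoms loses its bond altogether: C5-N6 drops to a single bond, C3-C2 is a double bond on the right-hand side, and the formal charges on N6 and C4 are gone. The one group that differs is the group on C3: methoxymethyl in the methoxymethyl member, ethyl in the ethyl member. On each side it is bonded directly to C3, an atom whose bonds change; on the right-hand side that atom is a ring carbon. In both groups a methylene carbon stands on C3. Two bonds from C3, the methoxymethyl member has an oxygen bearing a methyl group, and the ethyl member has a methyl group.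

One definition serves both members: right-hand side less left-hand side, taken between the separate, relaxed molecules of the two sides; what is compared throughout is the electronic reaction energy in the gas phase; the four numbers rest on the structures optimised at B3LYP-D3(BJ)/def2-SVP; lower means further towards the negative; at 1.0 kcal/mol or less apart, two reaction energies are too close to call.

The methoxymethyl member has a reaction energy of -80.2 kcal/mol at B3LYP-D3(BJ)/def2-SVP, the ethyl member one of -77.7 kcal/mol: the methoxymethyl member is lower in reaction energy by 2.5 kcal/mol.

For the reaction energy at B3LYP-D3(BJ)/def2-TZVP the calculation returns -71.8 kcal/mol for the methoxymethyl member and -70.3 kcal/mol for the ethyl member: the methoxymethyl member is lower in reaction energy by 1.5 kcal/mol.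

On paper, the ethyl member's reaction forwards and the methoxymethyl member's backwards add up to an exchange, whose energy is the ethyl member's reaction energy less the methoxymethyl member's.

The methoxymethyl member's reaction energy shifts by +8.4 kcal/mol between B3LYP-D3(BJ)/def2-SVP and B3LYP-D3(BJ)/def2-TZVP; the ethyl member's shifts by +7.4 kcal/mol: the difference goes from +2.5 kcal/mol to +1.5 kcal/mol, a change of 1.0 kcal/mol.

The count for this class covers 545 pairs built from 374 reactions: this change of level shifts a reaction energy by 7.3 kcal/mol and the difference within a pair by 0.5 kcal/mol, median sizes; in eight pairs out of ten the difference changes by at most 0.9 kcal/mol; 468 pairs can be ranked at B3LYP-D3(BJ)/def2-SVP, and at B3LYP-D3(BJ)/def2-TZVP the ranking is unchanged in 448, reversed in none and lost, as too close, in 20; this pair is part of that count.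

Given a further pair from this class, no correction is applied: the difference at B3LYP-D3(BJ)/def2-SVP is taken over at B3LYP-D3(BJ)/def2-TZVP, and eight times out of ten that misses by 0.9 kcal/mol or less; the ranking is kept in 448 of 468 ranked pairs; the 0.5 kcal/mol of a difference compares with 7.3 kcal/mol for a reaction energy on its own: at least double; agreement between the two settings is counted; the accuracy of either level is a separate matter.

Held against that rule, this pair's difference changes by 1.0 kcal/mol, outside the rule's 0.9 kcal/mol; at B3LYP-D3(BJ)/def2-SVP as at B3LYP-D3(BJ)/def2-TZVP, the lower reaction energy belongs to the methoxymethyl member.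

How often such an estimate holds was counted on some computed cases of the class; for further cases it may hold less often.

The reaction energies are better taken from ωB97M-V/def2-TZVP, which on the same geometries gives -84.7 kcal/mol for the methoxymethyl member and -83.2 kcal/mol for the ethyl member.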